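Which bonds change in the step `C/[N:7]=[CH:4]/[O:6][C:9](=O)c1cccc(Cl)c1>>C[N:7]([CH:4]=[O:6])[C:9](=O)c1cccc(Cl)c1`, and what does the calculation give for its barrier?

N7-C9 has to be made and O6-C9 has to be broken. The step drawn here, read from left to right, is a Mumm rearrangement.

The reactant is an open chain built around C4, a carbon that carries one hydrogen, a double bond to N7 and a single bond to O6. N7 carries a methyl group and, as drawn, has no bond to C9. O6 links C4 to C9, the carbon of an acyl group. C9 also bears a carbonyl oxygen with no label and a bond to a benzene ring. That ring has one chlorine, meta to the ring carbon that holds C9. N7 and O6 are both attached to C4, and C9 is three bonds from N7 along the chain through O6 and C4.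

Two other bonds change in the same step: C4-O6 rises to a double bond, and C4-N7 drops to a single bond. No bond of the ring, the chlorine or the methyl group changes, and the hydrogen stays on C4. Both sides are neutral, with no formal charge on any atom as drawn, and they are isomers.

The product is an imide: N7 bears the methyl group, the formyl carbon C4 and the acyl carbon C9, and O6 is the carbonyl oxygen of C4.

Barriers from the reactant at its lowest located minimum, in electronic energy, in the gas phase, on geometries optimised at B3LYP-D3(BJ)/def2-SVP. 27.3 kcal/mol at M06-2X/def2-TZVP, 24.4 kcal/mol at ωB97M-V/def2-TZVP: this step's barrier moves by -2.9 kcal/mol between the two. Of its class 96 steps are computed alike: for them that move has a median of -2.5 kcal/mol, and eight of ten lie between -2.9 kcal/mol and -2.1 kcal/mol: this step lies at the lower edge of that span. A next step of this class computed alike: its barrier at M06-2X/def2-TZVP plus the class's median, give or take 0.4 kcal/mol, is what to expect at ωB97M-V/def2-TZVP: it held in eight of ten or more of these steps. This step's own sum, 24.8 kcal/mol, misses its barrier at ωB97M-V/def2-TZVP by 0.4 kcal/mol: within the allowance; without the median added the miss is 2.9 kcal/mol; this step is itself among the 96 steps counted.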